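How far along its path does the saddle point of this step lie, and where does that put it among steps of its kind?

Begin at the reactant end of the path, before any bond has started to change, and take the step as drawn: `COC(=O)[C@@H]1C[C@@H:6]2[CH:4]=[CH:9][C@@:8]1(C(=O)OC)[C:5](=O)[O:7]2>>COC(=O)[C@@H]1C[CH:6]=[CH:4][CH:9]=[C:8]1C(=O)OC.O=[C:5]=[O:7]`. The reactant is `COC(=O)[C@@H]1C[C@@H]2C=C[C@@]1(C(=O)OC)C(=O)O2`, and the two products are `COC(=O)C1=CC=CC[C@H]1C(=O)OC` and `O=C=O`.

The step drawn here, read from left to right, is a retro-Diels-Alder loss of carbon dioxide from the bicyclic adduct of a 2-pyrone and an alkene.

Look at the reactant. C6 and C8 are its two bridgehead atoms, and three two-atom links join them. One link is the alkene of C4 and C9, with C4 bonded to C6 and C9 bonded to C8. The second link is the lactone unit: C5 carries a carbonyl oxygen and is bonded to C8, and it reaches C6 through O7. The third link is a methylene group on C6 and a ring carbon on C8, and that ring carbon carries a methyl ester group and one hydrogen.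

Now the reacting atoms. C8 bears a second methyl ester group and no hydrogen, so its four neighbours are all carbons: C9, C5, the ester carbon and the ring carbon. C6 bears one hydrogen and no ester group, and its neighbours are C4, O7 and the methylene carbon. C4 and C9 carry one hydrogen each.

Two bonds break: C8-C5 and C6-O7. Both belong to the link of C5 and O7, and that link leaves as carbon dioxide, in which O7-C5 rises to a double bond. In the remaining six-membered ring, C9-C4 drops to a single bond, C8-C9 rises to a double bond, and C4-C6 rises to a double bond. The ester group on C8 now stands on an alkene carbon, and C8 has three neighbours. Its neighbour on the ring still carries the other ester group and its hydrogen, and the methylene group lies between that carbon and C6. Both methyl ester groups stay whole.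

How far have C8-C5 and C6-O7 each come at the saddle point, and does this step stand with its class?

Counted from the minimum at the reactant end of the path, the energies are electronic, at B3LYP-D3(BJ)/def2-SVP in the gas phase; how far a bond has come is measured by the share made of its change in Wiberg bond order from end to end of the path. 28.7 kcal/mol up to the saddle point, -13.1 kcal/mol from end to end of the path. At the saddle point C8-C5 measures 1.86 Å (bond order 0.53) and C6-O7 measures 2.12 Å (bond order 0.29). The 246 steps of its class, computed alike, have a median of 54% for how far the two breaking bonds have come at the saddle point, and eight of ten lie between 53% and 55%; here it is 55% on the mean: this step lies at the upper edge of that span, within a point of its end. Of these steps the half with a reaction energy of -9.5 kcal/mol or under has its saddle points at a median of 54%, the other half at 54%: within a point of each other: in this class the two halves do not part; this step is of the more downhill half. Three classes, computed alike and ordered by their median reaction energies, each with that median and, behind it, the median of how far the bonds have come at its saddle points: an addition of a singlet carbene to an alkyne (a cyclopropene forms), 207 steps: -55.8 kcal/mol, 27%; this step's class, 246 steps: -9.5 kcal/mol, 54%; a 1,2-shift of silicon from carbon to oxygen in an acylsilane, 56 steps: +31.7 kcal/mol, 53%. Over the steps of this step's class the bond in C8-C5's place is the further along at the saddle point in 0 of every 100, the one in C6-O7's place in 100; in 0 the two are level or no call can be made; in this step C6-O7 is the further along. Within one point of the median of this step's class: there lie eight of ten or more of its steps, and so much a next step of the class has to allow for.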